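Look with me at the reactant end of the path, class, at the labelled ring `C[n:6]1[n:8][n:2][c:3](-c2ccoc2)[n:4]1`. Follow it round and you pass N6, N8, N2, C3 and N4, then come back to N6: a five-membered ring with four nitrogens and one carbon. A methyl group stands on N6, and C3 carries a second five-membered ring, one with an oxygen in it. Now read the whole reaction as drawn: `C[n:6]1[n:8][n:2][c:3](-c2ccoc2)[n:4]1>>C[N-:6][N+:4]#[C:3]c1ccoc1.[N:8]#[N:2]`. As drawn, from left to right, this step is a loss of dinitrogen from a 2,5-disubstituted tetrazole to a nitrile imine.

Compare the two sides atom by atom. Two bonds break, C3-N2 and N6-N8. Those two cuts take N8 and N2 out of the ring as a pair, and you find that pair on the right as `[N:8]#[N:2]`, with a triple bond between its two atoms. The bond N8-N2 is therefore the one ring bond that leaves. What remains is the open chain `C[N-:6][N+:4]#[C:3]c1ccoc1`. There N4 keeps both its neighbours, N6 and C3. The drawing gives N6, with its methyl group, a formal negative charge and N4 a formal positive charge, and it joins C3 to N4 by a triple bond. The oxygen ring on C3 is carried along unchanged as drawn.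

Now let us walk along the path. For the energies, unless something else is named, an energy here is an electronic energy at B3LYP-D3(BJ)/def2-SVP in the gas phase, and a barrier is counted from the minimum at the reactant end of the path. For the bonds, the charges are IAO charges and the bond orders are of Wiberg's kind, in the IAO basis. Along the path the bonds change in one stage.

Keep your eyes on C3-N2 and N6-N8, as the calculation has them: at 25% of the stretch of the path in which the bonds change the electronic energy at B3LYP-D3(BJ)/def2-SVP in the gas phase is 29.9 kcal/mol above the minimum at the reactant end of the path, with C3-N2 at 1.43 Å (bond order 1.09), N6-N8 at 1.81 Å (0.76).

Where does the transition state lie? The transition state comes at 55% of the stretch of the path in which the bonds change.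

And how high is it? The calculated path has a barrier of 44.2 kcal/mol in electronic energy above the minimum at the reactant end of the path at B3LYP-D3(BJ)/def2-SVP in the gas phase. Right beside it stands a barrier of 51.6 kcal/mol in electronic energy above the minimum at the reactant end of the path at ωB97M-V/def2-TZVP//B3LYP-D3(BJ)/def2-SVP in the gas phase.

How far have the two breaking bonds come at the transition state, counted in bond order? The two breaking bonds have made 68% of their change in bond order at the transition state, on average: by that measure (under 40% early, over 60% late) it is late; where it lies on the way, in per cent of the stretch, is another measure.

Turn now to the atoms that are parting, C3 from N2 and N6 from N8. At 99% of the stretch of the path in which the bonds change the electronic energy at B3LYP-D3(BJ)/def2-SVP in the gas phase is 31.2 kcal/mol above the minimum at the reactant end of the path, with C3-N2 at 2.43 Å (bond order 0.08), N6-N8 at 2.54 Å (0.08). At 99% of that stretch the path is not yet at its end: the energy there lies 7.1 kcal/mol above the minimum at the product end of the path. The calculation assigns the step a 24.1 kcal/mol reaction energy in electronic energy between the minima at the two ends of the path at B3LYP-D3(BJ)/def2-SVP in the gas phase.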